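What do the drawn structures show before any energy is known? In `o1[cH:5][cH:8][cH:2][cH:4]1` the ring oxygen is bonded to both C4 and C5, and C8 and C2 lie between these two carbons. In `O=C1C=CC(=O)[CH:9]=[C:6]1Cl` the carbon C6 bears a chlorine, C9 bears a hydrogen, and each of them is bonded to a carbonyl carbon. In the same step C5-C6 forms and C4-C9 forms, while C8-C2 rises to a double bond and C5-C8, C2-C4 and C6-C9 drop to single bonds. The product is `O=C1C=CC(=O)[C@H:9]2[C@H:4]3O[C@H:5]([CH:8]=[CH:2]3)[C@@:6]12Cl`, in which the oxygen bridges C4 and C5 and C6 has four substituents other than hydrogen. The reacting atoms make a ring of six atoms at the transition state, and the path is the exo one.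

How high would one place the climb from the structures alone? The forecaster reasoned that two carbonyl groups and a chlorine should leave the alkene short of electrons and ready to react. It reasoned that the five-membered ring would give up its cyclic stabilisation, so the climb should lie a little above that of an ordinary activated cycloaddition. The forecaster argued that the same loss should limit the energy released, and it thought that the quaternary chlorinated carbon and the oxygen-bridged bicycle would limit it further.

Which convention has to be fixed now? It is this: unless something else is named, an energy here is an electronic energy at ωB97M-V/def2-TZVP on geometries from B3LYP-D3(BJ)/def2-SVP in the gas phase, and a barrier is counted from the separated molecules. The saddle point then stands at a barrier of 17.4 kcal/mol in electronic energy above the separated molecules at ωB97M-V/def2-TZVP//B3LYP-D3(BJ)/def2-SVP in the gas phase. The blind forecast of 18.0 kcal/mol for the barrier in electronic energy above the separated molecules at ωB97M-V/def2-TZVP//B3LYP-D3(BJ)/def2-SVP in the gas phase came out 0.6 kcal/mol too high, which counts as a hit. The two sides differ by a reaction energy of -10.7 kcal/mol in electronic energy between the separate, relaxed molecules of the two sides at ωB97M-V/def2-TZVP//B3LYP-D3(BJ)/def2-SVP in the gas phase. On that quantity, the blind forecast of -12.0 kcal/mol for the reaction energy in electronic energy between the separate, relaxed molecules of the two sides at ωB97M-V/def2-TZVP//B3LYP-D3(BJ)/def2-SVP in the gas phase came out 1.3 kcal/mol too low, which counts as a hit.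

What does the kind of energy do to the number? Zero-point energy is the vibrational energy that a molecule keeps even in its ground vibrational state. With it included the calculation has a barrier of 18.5 kcal/mol in electronic energy with zero-point energy above the separated molecules at ωB97M-V/def2-TZVP//B3LYP-D3(BJ)/def2-SVP in the gas phase. The thermal terms lead to a barrier of 17.9 kcal/mol in enthalpy above the separated molecules at ωB97M-V/def2-TZVP//B3LYP-D3(BJ)/def2-SVP in the gas phase. Next comes a barrier of 31.5 kcal/mol in free energy (harmonic, 1 atm) above the separated molecules at ωB97M-V/def2-TZVP//B3LYP-D3(BJ)/def2-SVP in the gas phase. How are the low modes treated? The other treatment yields a barrier of 31.8 kcal/mol in free energy (low modes after Grimme, 1 atm) above the separated molecules at ωB97M-V/def2-TZVP//B3LYP-D3(BJ)/def2-SVP in the gas phase. With the other standard state one finds a barrier of 29.6 kcal/mol in free energy (harmonic, 1 M) above the separated molecules at ωB97M-V/def2-TZVP//B3LYP-D3(BJ)/def2-SVP in the gas phase.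

What do other levels say on the same geometries? Side by side, the barrier in electronic energy above the separated molecules in the gas phase, always with the saddle point and the minima on both sides as optimised at B3LYP-D3(BJ)/def2-SVP, comes to 14.2 kcal/mol at B3LYP-D3(BJ)/def2-SVP, 18.4 kcal/mol at B3LYP-D3(BJ)/def2-TZVP, 18.3 kcal/mol at M06-2X/def2-TZVP, 9.7 kcal/mol at PBE0-D3(BJ)/def2-SVP and 17.4 kcal/mol at ωB97M-V/def2-TZVP. And a surrounding medium? For acetonitrile, going from the gas phase to the SMD (solvation model based on density) continuum model of acetonitrile at B3LYP-D3(BJ)/def2-SVP, in electronic energy, lowers the barrier, counted from the separated molecules, by 1.3 kcal/mol. For toluene, going from the gas phase to the SMD (solvation model based on density) continuum model of toluene at B3LYP-D3(BJ)/def2-SVP, in electronic energy, moves the barrier, counted from the separated molecules, by 0.2 kcal/mol, which counts as about the same.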